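Bonds to settle for this step, as drawn: `O=C1CC/[N+:7](=[CH:4]/c2ccc(Br)cc2)[N-:2]1.C[CH:6]=[O:9]>>C[C@H:6]1[N:2]2C(=O)CC[N:7]2[C@@H:4](c2ccc(Br)cc2)[O:9]1`. Two bonds form, C4-O9 and N2-C6. C4-N7 drops to a single bond, and O9-C6 drops to a single bond. The step drawn here, read from left to right, is a 1,3-dipolar cycloaddition of an azomethine imine to a carbonyl group.

Reading the left side: N7 carries the formal plus charge and N2 the formal minus charge, both in a five-membered ring that also holds a carbonyl group. C4 bears the bromophenyl group and is double-bonded to N7. In the partner, C6 bears a methyl group and is double-bonded to O9. So C4 ends up bonded to O9, and C6 to N2. The product has a second five-membered ring, sharing the nitrogen-nitrogen bond with the ring of the left side.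

The saddle point has the exo shape. It and the minima on both sides were optimised at B3LYP-D3(BJ)/def2-SVP, and every other level in these notes is a single point on those geometries. Open questions: how high is the barrier at the level of the geometry, what is the reaction energy, and how far does each number differ at the other levels?

What follows is electronic energy at B3LYP-D3(BJ)/def2-SVP in the gas phase, with each barrier counted from the separated molecules, wherever nothing else is named. The calculation gives a barrier that comes to 7.1 kcal/mol above the separated molecules, in electronic energy at B3LYP-D3(BJ)/def2-SVP in the gas phase. Between the two sides lies a -18.3 kcal/mol reaction energy between the separate, relaxed molecules of the two sides, in electronic energy at B3LYP-D3(BJ)/def2-SVP in the gas phase.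

Now the first single point on the same structures: here the saddle point stands at a barrier that comes to 15.8 kcal/mol above the separated molecules, in electronic energy at B3LYP/6-31G(d)//B3LYP-D3(BJ)/def2-SVP in the gas phase. The two sides are separated by a -9.9 kcal/mol reaction energy between the separate, relaxed molecules of the two sides, in electronic energy at B3LYP/6-31G(d)//B3LYP-D3(BJ)/def2-SVP in the gas phase. Going from B3LYP-D3(BJ)/def2-SVP to B3LYP/6-31G(d)//B3LYP-D3(BJ)/def2-SVP, in electronic energy in the gas phase, raises the barrier, counted from the separated molecules, by 8.7 kcal/mol.

The next single point, with another functional, yields a barrier that comes to 4.7 kcal/mol above the separated molecules, in electronic energy at PBE0-D3(BJ)/def2-SVP//B3LYP-D3(BJ)/def2-SVP in the gas phase. For the two sides it yields a -26.0 kcal/mol reaction energy between the separate, relaxed molecules of the two sides, in electronic energy at PBE0-D3(BJ)/def2-SVP//B3LYP-D3(BJ)/def2-SVP in the gas phase. Going from B3LYP-D3(BJ)/def2-SVP to PBE0-D3(BJ)/def2-SVP//B3LYP-D3(BJ)/def2-SVP, in electronic energy in the gas phase, lowers the barrier, counted from the separated molecules, by 2.4 kcal/mol.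

Then the same functional with the other basis set: the saddle point now comes out with a barrier that comes to 8.9 kcal/mol above the separated molecules, in electronic energy at PBE0-D3(BJ)/def2-TZVP//B3LYP-D3(BJ)/def2-SVP in the gas phase. Across the step there is a -19.7 kcal/mol reaction energy between the separate, relaxed molecules of the two sides, in electronic energy at PBE0-D3(BJ)/def2-TZVP//B3LYP-D3(BJ)/def2-SVP in the gas phase. Going from B3LYP-D3(BJ)/def2-SVP to PBE0-D3(BJ)/def2-TZVP//B3LYP-D3(BJ)/def2-SVP, in electronic energy in the gas phase, raises the barrier, counted from the separated molecules, by 1.8 kcal/mol.

Now another functional on the basis set of the geometry's level: the saddle point here has a barrier that comes to 5.8 kcal/mol above the separated molecules, in electronic energy at ωB97X-D/def2-SVP//B3LYP-D3(BJ)/def2-SVP in the gas phase. Its two sides show a -27.5 kcal/mol reaction energy between the separate, relaxed molecules of the two sides, in electronic energy at ωB97X-D/def2-SVP//B3LYP-D3(BJ)/def2-SVP in the gas phase. Going from B3LYP-D3(BJ)/def2-SVP to ωB97X-D/def2-SVP//B3LYP-D3(BJ)/def2-SVP, in electronic energy in the gas phase, lowers the barrier, counted from the separated molecules, by 1.3 kcal/mol.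

Last, on the same structures the calculation arrives at a barrier that comes to 9.0 kcal/mol above the separated molecules, in electronic energy at M06-2X/def2-TZVP//B3LYP-D3(BJ)/def2-SVP in the gas phase. The two sides stand apart by a -22.0 kcal/mol reaction energy between the separate, relaxed molecules of the two sides, in electronic energy at M06-2X/def2-TZVP//B3LYP-D3(BJ)/def2-SVP in the gas phase. Going from B3LYP-D3(BJ)/def2-SVP to M06-2X/def2-TZVP//B3LYP-D3(BJ)/def2-SVP, in electronic energy in the gas phase, raises the barrier, counted from the separated molecules, by 1.9 kcal/mol.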